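A: The bonds to make and break in `CCC[C@H:3](C(C)C)[C:9](=O)[CH:1]=[N+:6]=[N-:4]>>CCC[C@H:3](C(C)C)[CH:1]=[C:9]=O.[N:6]#[N:4]` are three: C3-C1 forms, while C3-C9 and C1-N6 break.

B: Read the left side for me. What is attached to what?

A: C9 is the carbonyl carbon, and it holds the oxygen, C1 and C3. C1 carries one hydrogen and the diazo group, with N6 as the central nitrogen, formally positive, and N4 as the terminal nitrogen, formally negative. C3 is a stereocentre bearing a propyl group, an isopropyl group and a hydrogen.

B: So which group moves?

A: The whole alkyl group, attached through C3. It leaves C9 and lands on C1, the carbon that gives up its nitrogens. This is a Wolff rearrangement of the diazoketone `CCC[C@@H](C(=O)C=[N+]=[N-])C(C)C`.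

B: What does C1 hold at each end?

A: On the left it holds C9, N6 and its hydrogen. On the right it holds C9, C3 and the same hydrogen.

B: And what becomes of C9?

A: C9-C1 rises to a double bond. C9 keeps its oxygen and ends with two double bonds, one to C1 and one to that oxygen. The product is the ketene `CCC[C@@H](C=C=O)C(C)C`.

B: And the nitrogens?

A: N6 and N4 leave as `N#N`. The bond between them is drawn double in the reactant and triple in the product. The formal charges of the diazo group are gone, and both products are neutral as drawn.

B: What happens at the stereocentre as drawn?

A: The drawn configuration at C3 is kept. The propyl group, the isopropyl group and the hydrogen stay on it, and C1 takes the place of C9.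

B: How many saddle points lie between the two ends?

A: One: all of these changes belong to the same step. So how high is it?

B: Each number in a solvent rests on single points at the gas-phase geometries, in electronic energy at B3LYP-D3(BJ)/def2-SVP, and is set against the gas phase; the barrier is counted from the minimum at the reactant end of the path; up to 0.5 kcal/mol counts as about the same. For this shift of C3 from C9 to C1 the calculation gives a barrier of 41.7 kcal/mol in the gas phase.

A: Acetonitrile lowers the barrier by 0.5 kcal/mol in the conductor-like model and lowers it by 0.1 kcal/mol in SMD: both count as about the same as in the gas phase.

B: Toluene lowers the barrier by 0.3 kcal/mol in the conductor-like model and raises it by 0.6 kcal/mol in SMD: the first counts as about the same as in the gas phase.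

A: In the conductor-like model the barrier comes out about the same in acetonitrile and in toluene: 0.2 kcal/mol apart.

B: The charges are IAO charges.

A: The labelled atoms are the stereocentre C3, the carbonyl carbon C9, the diazo carbon C1 and the two nitrogens N6 and N4; at them C3-C1 forms, C3-C9 and C1-N6 break, and C9-C1 rises to a double bond. The labelled atoms bear 0.38 e less charge, whatever its sign, at the transition state than at the reactant end of the path. Take 100 steps computed alike whose labelled atoms bear over 0.10 e less charge, signs aside, at the transition state: acetonitrile in the conductor-like model lowers the barrier in 31 of them, leaves it about the same in 36 and raises it in 33; this step is among the 36 with about the same barrier; in SMD acetonitrile leaves this step's barrier about the same. On the same geometries the more reliable ωB97M-V/def2-TZVP gives this step a gas-phase barrier of 33.5 kcal/mol.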